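Notes to self on the ketene loss from `C=[C:1](C)[CH2:5][C:8](=O)[O:2]C`. The bonds change in a ring of four reacting atoms at the saddle point: C1, O2, C8 and C5. With labels the step is `C=[C:1](C)[CH2:5][C:8](=O)[O:2]C>>O=[C:8]=[CH2:5].C=[C:1](C)[O:2]C`.

Reading the reactant as drawn: C1 is the substituted alkene carbon, carrying a methyl group and the methylene C5. C5 is joined to the ester carbonyl carbon C8, and C8 holds the methoxy oxygen O2. The chain C1, C5, C8, O2 is already there, and what closes the ring is the contact between its two ends.

Bond by bond. C1-O2 forms, which puts the methoxy group on the alkene carbon. C5-C1 breaks, which frees the methylene from the alkene part. C8-O2 breaks, which takes the methoxy group off the carbonyl carbon. C5-C8 rises to a double bond. That leaves two fragments: `[CH2:5]=[C:8]=O`, built from C5, C8 and the carbonyl oxygen, and `C=[C:1](C)[O:2]C`, in which O2 now stands where C5 used to be. In effect the methoxy group and the two-carbon unit swap places on C1, all in the same step.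

Questions to keep open while reading on. How high is the climb to a saddle point where one bond forms and two break within four atoms? What does the step cost from end to end? And how does the number depend on the level named next to it?

Convention before any energy: the level is B3LYP-D3(BJ)/def2-SVP in the gas phase and the energies are given in electronic energy, unless something else is named; a barrier is counted from the minimum at the reactant end of the path. All stationary points were optimised at that level, and the other levels are single points on those structures.

For the climb at the geometry's own level, the calculation finds a barrier of 94.7 kcal/mol in electronic energy above the minimum at the reactant end of the path at B3LYP-D3(BJ)/def2-SVP in the gas phase. From end to end this step has a 40.6 kcal/mol reaction energy in electronic energy between the minima at the two ends of the path at B3LYP-D3(BJ)/def2-SVP in the gas phase.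

Next, the same name minus its correction term. Here the saddle point stands at a barrier of 96.9 kcal/mol in electronic energy above the minimum at the reactant end of the path at B3LYP/def2-SVP//B3LYP-D3(BJ)/def2-SVP in the gas phase. Set against the starting level, in electronic energy in the gas phase, the change from B3LYP-D3(BJ)/def2-SVP to B3LYP/def2-SVP//B3LYP-D3(BJ)/def2-SVP raises the barrier, counted from the minimum at the reactant end of the path, by 2.2 kcal/mol. The end-to-end value comes out as a 40.4 kcal/mol reaction energy in electronic energy between the minima at the two ends of the path at B3LYP/def2-SVP//B3LYP-D3(BJ)/def2-SVP in the gas phase.

Then the third level. The single points yield a barrier of 98.3 kcal/mol in electronic energy above the minimum at the reactant end of the path at M06-2X/def2-TZVP//B3LYP-D3(BJ)/def2-SVP in the gas phase, with a 39.3 kcal/mol reaction energy in electronic energy between the minima at the two ends of the path at M06-2X/def2-TZVP//B3LYP-D3(BJ)/def2-SVP in the gas phase. As for the shift, in electronic energy in the gas phase, the change from B3LYP-D3(BJ)/def2-SVP to M06-2X/def2-TZVP//B3LYP-D3(BJ)/def2-SVP raises the barrier, counted from the minimum at the reactant end of the path, by 3.6 kcal/mol.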